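`Fc1ccccc1-c1cc[n:6]cc1.C[C:4](=[O:1])[O:5][OH:7]`

Start with what is drawn. N6 sits in a pyridine ring, with ring carbons as its only neighbours; across the ring from N6 hangs a phenyl group that carries fluorine on the carbon next to the link. On the other partner, O7 is the outer peroxide oxygen and holds H7. O5 joins O7 to the carbonyl carbon C4, and C4 also bears O1 and a methyl group. The reaction as drawn: `Fc1ccccc1-c1cc[n:6]cc1.C[C:4](=[O:1])[O:5][OH:7]>>Fc1ccccc1-c1cc[n+:6]([O-:7])cc1.C[C:4]([OH:1])=[O:5]`.

As drawn, from left to right, this step is an oxidation of a pyridine at nitrogen to its N-oxide by a peracid.

Reading the labels across the arrow, two bonds form, N6-O7 and H7-O1, and two break, O7-H7 and O7-O5.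

From the structures one would expect the lone pair on N6 to attack O7 while O7-O5 stretches. The forecaster reasoned that one cyclic arrangement of N6, O7, O5, C4, O1 and H7 would carry the whole step. The forecaster argued that the oxygen O1 would not be basic enough to accept H7 until negative charge built up on the departing group. N6-O7 should therefore form ahead of H7-O1. The proton shift should trail and finish on the product side, with a second, distinct phase of proton motion behind the barrier. The forecaster concluded that the path would run in two stages. The transition state should sit centrally. The forecaster guessed a height for the barrier as well.

Conventions for these notes: here the level is B3LYP-D3(BJ)/def2-SVP in the gas phase, energies are told in electronic energy and a barrier is measured from the complex of the two partners, save where something else is named. The bond orders are of Wiberg's kind, in the IAO basis.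

Now along the path. Take N6, O7 and H7: 1% of the way along the stretch of the path in which the bonds change, the electronic energy at B3LYP-D3(BJ)/def2-SVP in the gas phase lies 17.3 kcal/mol above the complex of the two partners; N6-O7 measures 2.15 Å (bond order 0.11), H7-O1 measures 1.76 Å (0.10), O7-H7 measures 0.99 Å (0.74), O7-O5 measures 1.52 Å (0.85).

Where does the transition state lie? The transition state is reached at 45% of the stretch of the path in which the bonds change.

How high is the barrier? The calculation gives a barrier of 31.3 kcal/mol at ωB97M-V/def2-TZVP//B3LYP-D3(BJ)/def2-SVP in the gas phase, in electronic energy, above the complex of the two partners. Beside it stands a barrier of 25.7 kcal/mol at B3LYP-D3(BJ)/def2-SVP in the gas phase, in electronic energy, above the complex of the two partners. The blind forecast of 17.0 kcal/mol for the barrier in electronic energy above the complex of the two partners at B3LYP-D3(BJ)/def2-SVP in the gas phase was 8.7 kcal/mol too low.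

For the place of the saddle point in bond terms, the blind forecast that the transition state would be central does not hold: at the transition state the four forming and breaking bonds stand, on average, at 30% of their change in bond order; under 40% counts as early and over 60% as late, so it is early; the per cent of the stretch measures something else, the place on the way. At the transition state, O7-O5 is further along than N6-O7.

Do the bonds change together or one after the other? The blind forecast that N6-O7 would change before H7-O1 along the path holds: along the path N6-O7 changes before H7-O1. N6-O7 reaches half of its change at 58% of the stretch of the path in which the bonds change, and H7-O1 reaches half of its change at 82% of that stretch. O7-O5 belongs in this too: along the path O7-O5 changes before H7-O1.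

Shape of the whole path: the blind forecast that the path would run in two stages does not hold: the path runs in one stage.

Back to N6, O7 and O5 on the far side of the saddle point: 50% of the way along the stretch of the path in which the bonds change, the electronic energy at B3LYP-D3(BJ)/def2-SVP in the gas phase lies 25.6 kcal/mol above the complex of the two partners; N6-O7 measures 1.77 Å (bond order 0.55), H7-O1 measures 1.57 Å (0.19), O7-H7 measures 1.02 Å (0.67), O7-O5 measures 1.93 Å (0.39).

From the point at 50% of that stretch the energy has 54.9 kcal/mol yet to fall to the minimum at the product end of the path. The calculation gives a reaction energy of -29.3 kcal/mol at B3LYP-D3(BJ)/def2-SVP in the gas phase, in electronic energy, between the minima at the two ends of the path.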